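A: The step as drawn is `CS[C:3](=[S:8])[O:6][c:5]1cccc(Oc2ccccc2)c1>>CS[C:3]([S:8][c:5]1cccc(Oc2ccccc2)c1)=[O:6]`. On the left, C3 carries three groups: the methylthio group, the thione sulfur S8 and O6. O6 links C3 to C5, a carbon of an aromatic ring, and that ring bears a phenoxy group meta to C5.

B: And on the right?

A: The same ring is bonded through S8, and O6 stands on C3 as a carbonyl oxygen. C5-S8 forms and C5-O6 breaks. C3-S8 drops to a single bond and O6-C3 rises to a double bond. The step drawn here, read from left to right, is a 1,3 shift of an aryl group from oxygen to sulfur in O-aryl thiono compounds.

B: Do the methylthio group and the phenoxy group change anywhere in the drawing?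

A: Both stand unchanged on the two sides.

B: Then two questions are open. How high is the saddle point between these ends, and how many numbers can be quoted as its barrier?

A: We begin from one convention. The setting, unless another is named: electronic energy, ωB97M-V/def2-TZVP//B3LYP-D3(BJ)/def2-SVP, the gas phase, with a barrier measured from the reactant at its lowest located minimum. For this step the calculation finds a barrier of 42.3 kcal/mol in electronic energy above the reactant at its lowest located minimum at ωB97M-V/def2-TZVP//B3LYP-D3(BJ)/def2-SVP in the gas phase.

B: That is the bare electronic energy. What happens once vibrations enter?

A: Zero-point energy is the vibrational energy that a molecule holds even in its lowest vibrational state. With that term included, the step shows a barrier of 40.5 kcal/mol in electronic energy with zero-point energy above the reactant at its lowest located minimum at ωB97M-V/def2-TZVP//B3LYP-D3(BJ)/def2-SVP in the gas phase. Going from electronic energy to electronic energy with zero-point energy at B3LYP-D3(BJ)/def2-SVP in the gas phase lowers the barrier, counted from the reactant at its lowest located minimum, by 1.8 kcal/mol.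

B: What is the next kind of energy?

A: Enthalpy, and the step has a barrier of 40.5 kcal/mol in enthalpy above the reactant at its lowest located minimum at ωB97M-V/def2-TZVP//B3LYP-D3(BJ)/def2-SVP in the gas phase.

B: And free energy?

A: Here the step has a barrier of 40.8 kcal/mol in free energy (harmonic, 1 atm) above the reactant at its lowest located minimum at ωB97M-V/def2-TZVP//B3LYP-D3(BJ)/def2-SVP in the gas phase. A change of standard state brings a barrier of 40.8 kcal/mol in free energy (harmonic, 1 M) above the reactant at its lowest located minimum at ωB97M-V/def2-TZVP//B3LYP-D3(BJ)/def2-SVP in the gas phase.

B: What about the treatment of the low modes?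

A: That treatment brings a barrier of 40.5 kcal/mol in free energy (low modes after Grimme, 1 atm) above the reactant at its lowest located minimum at ωB97M-V/def2-TZVP//B3LYP-D3(BJ)/def2-SVP in the gas phase. The other standard state then gives a barrier of 40.5 kcal/mol in free energy (low modes after Grimme, 1 M) above the reactant at its lowest located minimum at ωB97M-V/def2-TZVP//B3LYP-D3(BJ)/def2-SVP in the gas phase.

B: Now keep the geometries and change the electronic method. What does each method give?

A: The barrier in electronic energy above the reactant at its lowest located minimum in the gas phase, always with the saddle point and the minima on both sides as optimised at B3LYP-D3(BJ)/def2-SVP, comes to 41.4 kcal/mol at B3LYP-D3(BJ)/def2-SVP, 40.3 kcal/mol at B3LYP-D3(BJ)/6-31G(d), 38.6 kcal/mol at B3LYP-D3(BJ)/def2-TZVP, 45.2 kcal/mol at ωB97X-D/def2-SVP and 42.3 kcal/mol at ωB97M-V/def2-TZVP.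

B: How does each compare with the method used for the geometries?

A: Going from B3LYP-D3(BJ)/def2-SVP to B3LYP-D3(BJ)/6-31G(d)//B3LYP-D3(BJ)/def2-SVP, in electronic energy in the gas phase, lowers the barrier, counted from the reactant at its lowest located minimum, by 1.1 kcal/mol. Going from B3LYP-D3(BJ)/def2-SVP to B3LYP-D3(BJ)/def2-TZVP//B3LYP-D3(BJ)/def2-SVP, in electronic energy in the gas phase, lowers the barrier, counted from the reactant at its lowest located minimum, by 2.8 kcal/mol. Going from B3LYP-D3(BJ)/def2-SVP to ωB97X-D/def2-SVP//B3LYP-D3(BJ)/def2-SVP, in electronic energy in the gas phase, raises the barrier, counted from the reactant at its lowest located minimum, by 3.8 kcal/mol.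

B: What happens when a continuum surrounds the molecule?

A: At B3LYP-D3(BJ)/def2-SVP, in electronic energy, a conductor-like polarizable continuum model of acetonitrile in place of the gas phase moves the barrier, counted from the reactant at its lowest located minimum, by 0.3 kcal/mol: the two values count as about the same. At B3LYP-D3(BJ)/def2-SVP, in electronic energy, the SMD (solvation model based on density) continuum model of acetonitrile in place of the gas phase moves the barrier, counted from the reactant at its lowest located minimum, by 0.2 kcal/mol: the two values count as about the same.

B: And with the second solvent?

A: At B3LYP-D3(BJ)/def2-SVP, in electronic energy, a conductor-like polarizable continuum model of toluene in place of the gas phase moves the barrier, counted from the reactant at its lowest located minimum, by 0.1 kcal/mol: the two values count as about the same. At B3LYP-D3(BJ)/def2-SVP, in electronic energy, the SMD (solvation model based on density) continuum model of toluene in place of the gas phase moves the barrier, counted from the reactant at its lowest located minimum, by 0.0 kcal/mol: the two values count as about the same.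

B: Where does the step lead, once the aryl group stands on S8?

A: The step has a -13.4 kcal/mol reaction energy in electronic energy between the minima at the two ends of the path at B3LYP-D3(BJ)/def2-SVP in the gas phase. The path shows a -14.9 kcal/mol reaction energy in electronic energy between the minima at the two ends of the path at ωB97M-V/def2-TZVP//B3LYP-D3(BJ)/def2-SVP in the gas phase.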